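`CC(C)(C)[C:9](=[CH2:2])[CH2:8][O:4][C:7]#[N:6]`

A tert-butyl group sits on C9 of the reactant and is the one substituent beyond the reacting atoms in the step `CC(C)(C)[C:9](=[CH2:2])[CH2:8][O:4][C:7]#[N:6]>>CC(C)(C)[C:9]([CH2:2][N:6]=[C:7]=[O:4])=[CH2:8]`. The step drawn here, read from left to right, is a [3,3]-sigmatropic rearrangement of an allylic cyanate or thiocyanate to an isocyanate or isothiocyanate. In `[CH2:2]=[C:9]([CH2:8][O:4][C:7]#[N:6])C(C)(C)C`, C9 carries that tert-butyl group and no hydrogen, and it is the middle atom of a chain of three carbons. On one side it is doubly bonded to C2, a methylene end with two hydrogens. On the other side it is singly bonded to C8, a methylene carbon that bears the oxygen O4. O4 is singly bonded to both C8 and C7, and C7 is triply bonded to the terminal nitrogen N6. C7 and N6 are thus a cyano group on oxygen. C2 and N6 are not bonded in the reactant; C9, C8, O4 and C7 lie between them along the chain. One bond forms in the step, N6-C2, and one breaks, O4-C8. The other four bonds among the reacting atoms change order. C7-O4 rises to a double bond. C8-C9 rises to a double bond. N6-C7 drops to a double bond. C9-C2 drops to a single bond. At the saddle point the reacting atoms C2, C9, C8, O4, C7 and N6 form a ring of six atoms. New in `[CH2:8]=[C:9]([CH2:2][N:6]=[C:7]=[O:4])C(C)(C)C` is an isocyanate group held on C2 through N6; C8 is now the methylene end of the double bond to C9, and the tert-butyl group remains on C9. Barriers from the reactant at its lowest located minimum, in electronic energy, in the gas phase, on geometries optimised at B3LYP-D3(BJ)/def2-SVP. This step's barrier is 14.9 kcal/mol at B3LYP-D3(BJ)/def2-SVP and 12.6 kcal/mol at B3LYP-D3(BJ)/def2-TZVP: it moves by -2.3 kcal/mol. The class's own record, 165 steps computed alike: a median move of -2.1 kcal/mol, eight of ten from -2.6 kcal/mol to -0.8 kcal/mol: this step lies inside that span. In eight of ten or more of these steps the class's median, added to the barrier at B3LYP-D3(BJ)/def2-SVP, gave the barrier at B3LYP-D3(BJ)/def2-TZVP to within 1.3 kcal/mol: on a next step of the class computed alike allow for that much. On this step itself 14.9 kcal/mol with the median added gives 12.8 kcal/mol, 0.2 kcal/mol from the 12.6 kcal/mol at B3LYP-D3(BJ)/def2-TZVP: within that allowance; taken as it is, the barrier at B3LYP-D3(BJ)/def2-SVP misses that at B3LYP-D3(BJ)/def2-TZVP by 2.3 kcal/mol; this step is itself among the 165 steps counted.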